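Student: How high is the barrier when `CNO` and `CC(=O)O` exchange partners to give `CN(O)C(=O)O` and `C`, and what does the saddle point look like?

A good way to answer is to hear a blind forecast and then set the calculated values beside it. The forecaster thought at once of a four-centre exchange that should be very costly. The forecaster reasoned that the methyl group is an extremely poor leaving group. It reasoned that a ring of four reacting atoms would be an awkward arrangement. It also expected the methyl carbon to become almost five-coordinate, since it would have to accept the hydrogen on the side from which it departs. In the forecaster's view nothing nearby would stabilise negative character growing on the methyl carbon. The forecaster judged that the hydroxyl group should make the nitrogen somewhat less basic, though it thought the neighbouring lone pair might help the attack a little. From all this the forecaster expected a very large barrier.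

On the geometry, the forecaster argued that nitrogen would have to be well bonded to the carbonyl carbon before the methyl group could be expelled. It therefore expected the new carbon-nitrogen contact to look like a slightly long single bond. The forecaster pictured the hydrogen lying between nitrogen and the methyl carbon, and it expected the bond from nitrogen to hydrogen to be clearly stretched. The forecaster assumed that the overall energy change would be near neutral. With one new bond largely made and the hydrogen only partly handed over, the forecaster concluded that the transition state should be central.

Before any values, let us read the drawn structures ourselves. The whole step is `C[NH:7]O.O=[C:1](O)[CH3:3]>>C[N:7](O)[C:1](=O)O.[CH4:3]`. Two bonds form, N7-C1 and H7-C3. Two bonds break, N7-H7 and C3-C1. The reacting atoms N7, C1, C3 and H7 form a ring of four atoms at the transition state.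

The RGD1 data set gives the saddle point and the energies: electronic energies at B3LYP-D3/TZVP in the gas phase, each side as the set optimised it, each molecule on its own. Ours, on the set's geometries, are the bond orders (Wiberg, IAO basis) and the IAO charges, at B3LYP-D3(BJ)/def2-SVP. The set assigned the saddle point to this reaction with a trained classifier, and it reports no path followed from it at a DFT level.

Take the heavy-atom bond to nitrogen to begin with. The optimised saddle point has N7-C1 at 1.56 Å at the transition state, with a bond order of 0.79 for N7-C1. On this length, the forecast of 1.55 Å for N7-C1 was 0.01 Å too short, which counts as a hit.

Now the hydrogen. The same structure shows N7-H7 at 1.17 Å and H7-C3 at 1.59 Å. The forecast of 1.30 Å for N7-H7 was 0.13 Å too long, which counts as a hit.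

The bond to the departing methyl group completes the ring. Here the calculation finds C3-C1 at 2.23 Å, and the bond order of N7-H7 at the transition state, 0.56, is larger than that of C3-C1, 0.31.

How far has each bond come in its change of bond order? For the two bonds at C1: N7-C1 has made 65% of its change in bond order at the transition state, and C3-C1 has made 69% of its change in bond order. For the two bonds at H7: N7-H7 has made 39% of its change in bond order, and H7-C3 has made 27% of its change in bond order. Averaging gives the overall position: on average the four forming and breaking bonds stand at 50% of their change in bond order. The spread among the four is expressed by a synchronicity of 0.77 at the transition state. Regarding the look of the saddle point, the blind forecast that the transition state would be central holds: the transition state is central.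

The energies come at the close. The two sides differ by a reaction energy that comes to -12.1 kcal/mol. For the way back, the data set has a reverse barrier of 76.3 kcal/mol above the separate products. In the forward direction, which is what you asked about, the result is a barrier of 64.2 kcal/mol above the separate reactants. Against that value, the blind forecast of 83.0 kcal/mol for the barrier was 18.8 kcal/mol too high. A second calculation, at the more reliable ωB97M-V/def2-TZVP//B3LYP-D3(BJ)/def2-SVP and with each molecule at its lowest located minimum, gives this step a forward barrier of 71.7 kcal/mol.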